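`C/[N+:7]([CH2-:1])=[CH:8]\C#N.FC(F)(F)[C:2]#[CH:3]>>C[N:7]1[CH2:1][CH:3]=[C:2](C(F)(F)F)[C@@H:8]1C#N`

`C/[N+:7]([CH2-:1])=[CH:8]\C#N.N#C[C:2]#[CH:3]>>C[N:7]1[CH2:1][CH:3]=[C:2](C#N)[C@H:8]1C#N`

One class holds both reactions shown: taken from left to right as drawn, either one is a 1,3-dipolar cycloaddition of an azomethine ylide to an alkyne.

One group separates the two reactions: the trifluoromethyl member carries a trifluoromethyl group on C2, and the cyano member carries a cyano group there. On the left-hand side of each reaction stand two molecules, the same azomethine ylide and a terminal alkyne. The ylide has N7 bonded to a methyl group, to the methylene end C1 and, by a double bond, to C8, which bears its own cyano group; N7 has a formal positive charge and C1 a formal negative one. The alkyne consists of C2 and C3, with a hydrogen on C3. On the right-hand side stands one molecule, a five-membered ring of N7, C1, C3, C2 and C8 with no formal charges. Two new bonds are present there, C8-C2 and C1-C3. The C2-C3 triple bond is gone, and a C2-C3 double bond stands in the ring; the carbon-nitrogen double bond at C8 is gone as well, and a single bond stands in its place. The changed group sits directly on C2, an atom whose bonds change, on both sides: on an alkyne carbon at the left, on a ring alkene carbon at the right, where C2 is bonded to C8.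

Right-hand side less left-hand side, taken between the separate, relaxed molecules of the two sides: that is either member's reaction energy; which member has the lower, that is the more negative, reaction energy is said only for differences above 1.0 kcal/mol; the four reaction energies are electronic energies, computed for the gas phase; the same structures, those optimised at B3LYP-D3(BJ)/def2-SVP, are used at both levels.

The trifluoromethyl member's reaction energy at B3LYP-D3(BJ)/def2-SVP amounts to -79.6 kcal/mol, the cyano member's to -72.6 kcal/mol: a difference of 7.0 kcal/mol, and the trifluoromethyl member lies lower.

Taken at B3LYP-D3(BJ)/def2-TZVP, the reaction energy is -71.9 kcal/mol in the trifluoromethyl member's case and -67.0 kcal/mol in the cyano member's; the trifluoromethyl member's reaction energy is the lower of the two, by 4.9 kcal/mol.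

The difference, the cyano member's reaction energy less the trifluoromethyl member's, is itself a reaction energy: that of a formal exchange, the cyano member's reaction run forwards and the trifluoromethyl member's run backwards.

Putting B3LYP-D3(BJ)/def2-TZVP in place of B3LYP-D3(BJ)/def2-SVP shifts the trifluoromethyl member's reaction energy by +7.7 kcal/mol and the cyano member's by +5.6 kcal/mol; the difference between the two changes by 2.1 kcal/mol, from +7.0 kcal/mol to +4.9 kcal/mol.

Within the class (545 counted pairs from 374 reactions), the median shift of a reaction energy is 7.3 kcal/mol in size, the median change of a difference 0.5 kcal/mol; eight in ten differences change by 0.9 kcal/mol or less; 468 pairs can be ranked at B3LYP-D3(BJ)/def2-SVP, and at B3LYP-D3(BJ)/def2-TZVP the ranking is unchanged in 448, reversed in none and lost, as too close, in 20; this pair is part of that count.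

In the case of one more pair from this class, no correction is applied: the difference at B3LYP-D3(BJ)/def2-SVP is taken over at B3LYP-D3(BJ)/def2-TZVP, and eight times out of ten that misses by 0.9 kcal/mol or less; the ranking is kept in 448 of 468 ranked pairs; single reaction energies are shifted at least twice as much, 7.3 kcal/mol against 0.5 kcal/mol in the median; the counts compare one setting with the other and give no verdict on either level.

The rule, applied to this pair, misses by 2.1 kcal/mol, outside the 0.9 kcal/mol allowed; the trifluoromethyl member stays the lower member, at B3LYP-D3(BJ)/def2-SVP and at B3LYP-D3(BJ)/def2-TZVP.

How often such an estimate holds was counted on some computed cases of the class; for further cases it may hold less often.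

With the geometries unchanged, a better level, ωB97M-V/def2-TZVP, gives reaction energies of -83.4 kcal/mol for the trifluoromethyl member and -79.1 kcal/mol for the cyano member.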